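`[CH2:4]=[N+:5]=[N-:9].COC(=O)[C:6](NC(C)=O)=[CH2:3]`

The ring of atoms in which the bonds change holds C4, N5, N9, C3 and C6, five atoms at the saddle point, and the reaction as drawn is `[CH2:4]=[N+:5]=[N-:9].COC(=O)[C:6](NC(C)=O)=[CH2:3]>>COC(=O)[C@:6]1(NC(C)=O)[CH2:4][N:5]=[N:9][CH2:3]1`. One reactant, `[CH2:4]=[N+:5]=[N-:9]`, is diazomethane: its carbon, C4, carries two hydrogens and is doubly bonded to the central nitrogen N5, which bears the formal positive charge, and N5 is joined to the terminal nitrogen N9, which bears the formal negative charge. The other reactant, `[CH2:3]=[C:6](NC(C)=O)C(=O)OC`, is an alkene, and its double bond C6-C3 runs between a methylene end, C3, and a carbon, C6, that carries two substituents and no hydrogen.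

As drawn, from left to right, this step is a 1,3-dipolar cycloaddition of a diazo compound to an alkene.

Two bonds form in this step, and each joins one end of the three-atom diazo chain to one alkene carbon. C4-C6 forms between the diazo carbon and the substituted alkene carbon. N9-C3 forms between the terminal nitrogen and the methylene end of the alkene. C4-N5 drops to a single bond. C6-C3 drops to a single bond. The substituents stand at one reacting atom alone. C6 bears a methyl ester group, attached through its carbonyl carbon, and an acetamido group, attached through its nitrogen, which keeps one hydrogen and carries the acetyl group. C3 and C4 carry hydrogens and nothing else beyond the bonds named above, and N5 and N9 carry no substituent at all. The product, `COC(=O)[C:6]1(NC(C)=O)[CH2:4][N:5]=[N:9][CH2:3]1`, is a five-membered ring of three carbons and two nitrogens. In it, N5 and N9 stand side by side, joined by a double bond as drawn, and the formal charges of the diazo reactant are absent. Each nitrogen is bonded to one methylene carbon, N5 to C4 and N9 to C3. Both methylene carbons are bonded to C6, which now has four non-hydrogen neighbours: C3, C4, the ester carbon and the amide nitrogen. The two substituents of the alkene carbon thus end up on the ring carbon opposite the nitrogen-nitrogen double bond.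

A bond's progress is the share made of its change in Wiberg bond order from end to end of the path; the energies, electronic, in the gas phase, at B3LYP-D3(BJ)/def2-SVP, count from the complex of the two partners. 18.3 kcal/mol is the barrier, -21.8 kcal/mol the reaction energy. The saddle point has C4-C6 at 2.29 Å (bond order 0.31) and N9-C3 at 2.09 Å (bond order 0.40). At the saddle point the two forming bonds have come 37% of their way on the mean; its class, 657 steps computed alike, has a median of 34%, with eight of ten from 27% to 39%: this step lies inside that span. Halved at the median of their reaction energies, -23.3 kcal/mol, these steps show a median of 32% at the saddle points of the more downhill half and of 37% in the other half: in this class the bonds have come less far at the saddle points of the more downhill steps; this step is of the less downhill half. Beside two other classes computed alike, from the most downhill on, each with its median reaction energy and the median of how far the bonds have come at its saddle points: 67 steps of the kind an allylboration of an aldehyde: -36.4 kcal/mol, 38%; this step's own class, 657 steps: -23.3 kcal/mol, 34%; 42 steps of the kind a Chugaev elimination: +2.6 kcal/mol, 45%. In this step's class the bonds have come within 7 points of the class's median in eight of ten or more of the steps: so much to allow for on a next step of the class; less far the more downhill that next step is. For steps of this kind the more reliable ωB97M-V/def2-TZVP puts the reaction energy about 8 kcal/mol lower than B3LYP-D3(BJ)/def2-SVP does, which would make it about -30 kcal/mol for this step. At ωB97M-V/def2-TZVP the median reaction energy for this step's class would be about -31 kcal/mol in place of -23.3 kcal/mol.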